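In `O=Cc1ccc(/[N:3]=[CH:8]/[O:4][c:2]2ccccc2)cc1>>O=Cc1ccc([N:3]([CH:8]=[O:4])[c:2]2ccccc2)cc1`, C2-N3 forms. In the same step, C2-O4 breaks. The step drawn here, read from left to right, is a Chapman rearrangement. The reactant carries two benzene rings, joined through a chain of three atoms: N3, C8 and O4. N3 is doubly bonded to C8 and singly bonded to a carbon of the ring that bears an aldehyde group, which stands para to N3. C8 lies between N3 and O4 and carries one hydrogen as its only other substituent. O4 is singly bonded to C8 and to C2. C2 is a carbon of the second benzene ring, a phenyl ring with no substituent beyond O4, and it bears no hydrogen. The four reacting atoms are therefore C2, N3, O4 and C8. The phenyl ring exchanges O4 for N3 as its point of attachment, while C8 keeps both of its heavy neighbours and its hydrogen. C8-N3 drops to a single bond, and O4-C8 rises to a double bond. The aldehyde group carries no labels, and none of its bonds is among those that change. No atom enters or leaves, so reactant and product are isomers, and both benzene rings persist. New in the product are the C2-N3 bond and the double bond O4-C8: N3 now bears three carbons through single bonds, C8 is a formyl carbon, and O4 is bonded to C8 alone. Both barriers are electronic energies in the gas phase, counted from the reactant at its lowest located minimum, on geometries from B3LYP-D3(BJ)/def2-SVP. The barrier of this step: 44.8 kcal/mol at B3LYP-D3(BJ)/def2-SVP; 45.4 kcal/mol at ωB97M-V/def2-TZVP; the move, +0.6 kcal/mol. The class's own record, 117 steps computed alike: a median move of +0.3 kcal/mol, eight of ten from -0.8 kcal/mol to +1.3 kcal/mol: this step lies inside that span. The class's median move, +0.3 kcal/mol, is small: what counts on a next step of this class computed alike is the allowance: the barrier at B3LYP-D3(BJ)/def2-SVP with the median added came within 1.1 kcal/mol of the barrier at ωB97M-V/def2-TZVP in eight of ten or more of these steps. For this step the sum is 45.1 kcal/mol and the barrier at ωB97M-V/def2-TZVP 45.4 kcal/mol: 0.3 kcal/mol apart, within the allowance; without the median added the miss is 0.6 kcal/mol; this step is itself among the 117 steps counted.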